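The chain `Cl[C:4]#[N+:3][O-:8]` carries a chlorine atom on its carbon end, C4, and the chain `[CH:4]#[N+:3][O-:8]` carries a hydrogen atom at that same place. In both chains C4 is joined to N3, which bears a formal positive charge, and N3 is joined to O8, which bears a formal negative charge. The partner in both reactions is `C[CH:2]=[O:7]`, with a methyl group on C2 and the oxygen O7 doubly bonded to C2. The chloro member, drawn whole, is `Cl[C:4]#[N+:3][O-:8].C[CH:2]=[O:7]>>C[C@H:2]1[O:8][N:3]=[C:4](Cl)[O:7]1`. C4-O7 forms, O8-C2 forms, N3-C4 drops to a double bond, and O7-C2 drops to a single bond. The group that varies therefore stands directly on an atom that gains a bond, and the two reactions differ in nothing else.

This leaves several questions open. What does replacing hydrogen by chlorine on C4 do to the barrier? How do the two new bonds compare at each transition state? What charge does C4 carry there? Where does each step end?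

Energies come in with the barrier: here the level is ωB97M-V/def2-TZVP//B3LYP-D3(BJ)/def2-SVP in the gas phase, energies are told in electronic energy and a barrier is measured from the separated molecules, save where something else is named. In the calculation, going from the hydrogen member to the chloro member lowers the barrier in electronic energy above the separated molecules at ωB97M-V/def2-TZVP//B3LYP-D3(BJ)/def2-SVP in the gas phase by 5.7 kcal/mol, from 14.9 kcal/mol to 9.2 kcal/mol.

The transition states come next, and the charges are IAO charges and the bond orders are of Wiberg's kind, in the IAO basis, at B3LYP-D3(BJ)/def2-SVP. At the transition state of each member, the reacting atoms form a ring of five atoms. The varied group stands on C4. The bond to ask about next is therefore C4-O7, and then its partner O8-C2, which closes the ring at the other end. At the transition state of the hydrogen member, C4-O7 and O8-C2 are about equally far along. In the other member, at the transition state of the chloro member, O8-C2 and C4-O7 are about equally far along. As for the position on the path, the transition state is early in both members. Several features can be set side by side: the two members are about the same in the mean share of their change in bond order that the two forming bonds have made, the charge on O8, the charge on O7, the charge on C2 and the synchronicity, all at the transition state.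

What differs lies at the atom that carries the group. The charge on C4 at the transition state of the hydrogen member, 0.00 e, is more negative than that at the transition state of the chloro member, 0.06 e.

Each drawn product is a five-membered ring that holds C2, O7, C4, N3 and O8, with chlorine or hydrogen still on C4. For these two rings, the reaction energy in electronic energy between the separate, relaxed molecules of the two sides at ωB97M-V/def2-TZVP//B3LYP-D3(BJ)/def2-SVP in the gas phase for the hydrogen member, -39.8 kcal/mol, is higher than that for the chloro member, -48.9 kcal/mol.

How far does the difference in barrier depend on the level of theory? The barrier in electronic energy above the separated molecules at B3LYP-D3(BJ)/def2-SVP in the gas phase for the hydrogen member, 13.1 kcal/mol, is higher than that for the chloro member, 7.2 kcal/mol.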